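`[Pd+:6](<-[OH:1][B-:4](O)([c:3]1sccc1)O)(<-[P:5](C(C)(C)C)(C(C)(C)C)C)[c:2]1nc([nH]c1Cc1ccc(F)cc1)-c1nc2n(CCOC2(C)C)c(=O)c1O>>[Pd:6]([c:3]1cccs1)(<-[OH:1][B:4](O)O)([c:2]1c(Cc2ccc(cc2)F)[nH]c(-c2c(c(n3c(C(C)(C)OCC3)n2)=O)O)n1)<-[P:5](C)(C(C)(C)C)C(C)(C)C`

Pd6-C3 forms and C3-B4 breaks. The step is a transmetalation from boron to palladium. Now read the left side of the arrow atom by atom. Pd6 holds three things: the carbon C2 of an imidazole ring, the phosphorus P5, and the oxygen O1, which gives both its electrons to the metal. That imidazole carries a para-fluorobenzyl group on the carbon beside C2. Across the ring it carries a fused bicycle built on a pyrimidinone, with a hydroxyl, a carbonyl and an oxygen-containing ring bearing a pair of methyl groups. B4 is a boronate: it holds O1, two further hydroxyls and a thienyl ring through C3, and it carries the negative charge, while palladium carries the positive one. The thienyl ring is the group that moves. The imidazole stays on Pd6, and on the right side the boron is neutral boric acid, still attached through O1. Both geometries and energies were produced by OrbMol v2 (a neural network potential). Now the questions the drawing leaves open. What does the phosphorus belong to? P5 belongs to di-tert-butylmethylphosphine. Is C3 attached only to B4 at the beginning? The drawing leaves it out, but C3 bridges B4 and Pd6 from the start. What faces what on the metal during the transfer? Around Pd6, C3 faces P5 and O1 faces C2 at the top of the barrier. How far has the thienyl carbon travelled? At the top of the barrier Pd6-C3 measures 2.19 Å; it is 2.42 Å in the starting form and 2.05 Å in the final form. C3-B4 runs from 1.65 Å in the starting form to 1.91 Å at the top of the barrier. Does O1 hold on to both of its partners? Pd6-O1 goes from 2.14 Å in the starting form to 2.17 Å at the top of the barrier. In the starting form B4-O1 is 1.56 Å, at the top of the barrier 1.50 Å, in the final form 1.40 Å. What about the other two groups on Pd6? In the starting form Pd6-C2 is 1.98 Å, at the top of the barrier 1.97 Å, in the final form 1.97 Å. Pd6-P5 passes from 2.27 Å in the starting form to 2.29 Å at the top of the barrier and to 2.38 Å in the final form. And the axis through the metal? In the starting form the angle C2-Pd6-O1 is 172°, at the top of the barrier 155°, in the final form 174°. The potential was built to copy ωB97M-V with def2-TZVPD. On to the energies. The zero is the first minimum, in gas-phase electronic energy. The step goes over a 6.4 kcal/mol barrier. The path started from a single starting conformer. The end lies 9.1 kcal/mol below the start. The final form faces a return barrier of 15.5 kcal/mol. Only this step of the coupling was computed, starting from the bound boronate.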